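`C/[N:7]=[N+:9](\C)[N-:2]C(=O)C(F)(F)F.CC(C)[C:6]#[CH:4]`

I start with the ring of five reacting atoms at the saddle point: N7, N9, N2, C6 and C4. Here is the step as drawn: `C/[N:7]=[N+:9](\C)[N-:2]C(=O)C(F)(F)F.CC(C)[C:6]#[CH:4]>>CC(C)[C:6]1=[CH:4][N:7](C)[N:9](C)[N:2]1C(=O)C(F)(F)F`. The step drawn here, read from left to right, is a 1,3-dipolar cycloaddition of an azimine to an alkyne.

I read the structures now. The chain runs N7, N9, N2. N7 carries a methyl group. N9 carries a methyl group and the formal positive charge. N2 carries the formal negative charge and the trifluoroacetyl group. The alkyne has C4, which bears the one hydrogen, and C6, which bears the isopropyl group. N7-C4 is a new bond. N2-C6 is a new bond. The product therefore holds a ring of five atoms as drawn. N7-N9 drops to a single bond. C4-C6 drops to a double bond.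

That settles the atoms. Now the energies. The saddle point and the minima on both sides were optimised at B3LYP-D3(BJ)/def2-SVP, in the gas phase. Every other level here is a single point on those structures.

I have three open questions. How high is the saddle point? How far below the separated molecules does the product lie? What does each other level give for these two quantities?

I fix the convention: what follows is electronic energy at B3LYP-D3(BJ)/def2-SVP in the gas phase wherever nothing else is named, with each barrier counted from the separated molecules. For the saddle point, the calculation gives a barrier in electronic energy above the separated molecules at B3LYP-D3(BJ)/def2-SVP in the gas phase that comes to 4.4 kcal/mol. The two sides of the step are separated by a reaction energy in electronic energy between the separate, relaxed molecules of the two sides at B3LYP-D3(BJ)/def2-SVP in the gas phase that comes to -66.4 kcal/mol.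

Now I turn to the first single point. The same saddle point carries a barrier in electronic energy above the separated molecules at B3LYP/def2-SVP//B3LYP-D3(BJ)/def2-SVP in the gas phase that comes to 14.0 kcal/mol. For the two sides I write down a reaction energy in electronic energy between the separate, relaxed molecules of the two sides at B3LYP/def2-SVP//B3LYP-D3(BJ)/def2-SVP in the gas phase that comes to -56.6 kcal/mol. What does the dispersion term do to the barrier? I take the answer straight from the calculation: at B3LYP-D3(BJ)/def2-SVP, in electronic energy, the D3(BJ) dispersion term lowers the barrier, counted from the separated molecules, by 9.7 kcal/mol.

One single point remains. Here the saddle point stands at a barrier in electronic energy above the separated molecules at M06-2X/6-31G(d)//B3LYP-D3(BJ)/def2-SVP in the gas phase that comes to 7.0 kcal/mol. The two sides come out with a reaction energy in electronic energy between the separate, relaxed molecules of the two sides at M06-2X/6-31G(d)//B3LYP-D3(BJ)/def2-SVP in the gas phase that comes to -69.9 kcal/mol. I finish with the shift against the level of the geometry: set against B3LYP-D3(BJ)/def2-SVP, M06-2X/6-31G(d)//B3LYP-D3(BJ)/def2-SVP raises the barrier, counted from the separated molecules, by 2.6 kcal/mol, both in electronic energy in the gas phase. Outside that comparison, ωB97M-V/def2-TZVP, which benchmarks usually find more accurate, gives this step a barrier of 11.3 kcal/mol and a reaction energy of -63.3 kcal/mol on the same geometries.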